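`CO[B:5](OC)[C@H:2]1[CH:9]=[CH:3][CH:8]=[C:7]1c1ccncc1>>CO[B:5](OC)[C:7]1(c2ccncc2)[CH:2]=[CH:9][CH:3]=[CH:8]1`

`CO[B:5](OC)[C@@H:2]1[CH:9]=[CH:3][CH:8]=[C:7]1C>>CO[B:5](OC)[C:7]1(C)[CH:2]=[CH:9][CH:3]=[CH:8]1`

The two reactions shown share their class: either one, taken from left to right as drawn, is a [1,5]-sigmatropic shift of a boryl group around a cyclopentadiene ring.

One swap between the two structures: the group on C7 is a pyridine ring in the 4-pyridyl member, joined through the carbon opposite its nitrogen, and a methyl group in the methyl member. Left-hand side, for both members: a ring of five carbons carrying a dimethoxyboryl group. Ring order for reading the labels: C2, C9, C3, C8, C7, closing back on C2. B5, the boron with its two methoxy groups, is bonded to C2, the saturated ring carbon, which also holds one hydrogen. Right-hand side, for both members: B5 is bonded to C7, now the saturated ring carbon, and C2 is a doubly bonded ring carbon with its hydrogen.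

Bond changes, the same in both members: B5-C7 forms and B5-C2 is lost. C2-C9 rises to a double bond, and C8-C3 rises to a double bond. C7-C8 drops to a single bond, and C3-C9 drops to a single bond.

Where the swapped group stands: on the left-hand side it is directly on C7, an atom whose bonds change, and C7 is next to C2, the carbon holding B5. On the right-hand side it is on C7 again, now sharing that carbon with B5.

Reaction energies are ranked with their signs, the more negative being the lower, and not ranked at 1.0 kcal/mol or less apart; only the level changes; the reaction energies stay electronic and in the gas phase; reactants and products keep the structures optimised at B3LYP-D3(BJ)/def2-SVP, at whichever level their energy is computed; a reaction energy is, for both members, the difference between the reactant and the product, each at its lowest located minimum, left-hand side subtracted from right-hand side.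

The reaction energies at B3LYP/def2-SVP are 12.1 kcal/mol (the 4-pyridyl member) and 5.9 kcal/mol (the methyl member); the difference comes to 6.2 kcal/mol, and the lower value belongs to the methyl member.

The 4-pyridyl member's reaction energy at B3LYP-D3(BJ)/def2-SVP amounts to 11.2 kcal/mol, the methyl member's to 5.3 kcal/mol; the methyl member's reaction energy is the lower of the two, by 5.9 kcal/mol.

Subtracting the 4-pyridyl member's reaction energy from the methyl member's gives the energy of a formal exchange: the methyl member's reaction forwards, the 4-pyridyl member's backwards.

The 4-pyridyl member's reaction energy shifts by -0.9 kcal/mol between B3LYP/def2-SVP and B3LYP-D3(BJ)/def2-SVP; the methyl member's shifts by -0.6 kcal/mol; the difference between the two changes by 0.3 kcal/mol, from -6.2 kcal/mol to -5.9 kcal/mol.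

The count for this class covers 71 pairs built from 53 reactions: the median sizes are 1.2 kcal/mol for the shift of a reaction energy and 0.5 kcal/mol for the change of a difference; in eight pairs out of ten the change stays at 0.9 kcal/mol or less; 41 pairs can be ranked at B3LYP/def2-SVP, and at B3LYP-D3(BJ)/def2-SVP the ranking is unchanged in 36, reversed in none and lost, as too close, in 5; this pair was itself counted.

If the pair is a new one of this class, no correction is applied: the difference at B3LYP/def2-SVP is taken over at B3LYP-D3(BJ)/def2-SVP, and eight times out of ten that misses by 0.9 kcal/mol or less; in 36 of the 41 ranked pairs the lower member stays the same; for a single reaction energy the median shift is 1.2 kcal/mol, two times the difference's 0.5 kcal/mol or more; what is measured is the change of level, not the error of either level.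

This pair: a change of 0.3 kcal/mol in the difference, within the 0.9 kcal/mol that covers eight pairs in ten; the ranking is the same both times: the methyl member lies lower at B3LYP/def2-SVP and at B3LYP-D3(BJ)/def2-SVP.

How often such an estimate holds was counted on some computed cases of the class; for further cases it may hold less often.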